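`c1ccc([C:9]([CH:6]=[CH2:1])=[N+:5]=[N-:3])cc1`

The diazo carbon C9 of `[CH2:1]=[CH:6][C:9](=[N+:5]=[N-:3])c1ccccc1` carries a phenyl ring and a vinyl group, and the diazo unit stands on it as well. The inner vinyl carbon, C6, is bonded directly to C9 and bears one hydrogen; the outer vinyl carbon, C1, is a methylene end with two hydrogens. The diazo unit runs from C9 through N5, which bears the formal positive charge, to the terminal N3, which bears the formal negative charge. The step as drawn is `c1ccc([C:9]([CH:6]=[CH2:1])=[N+:5]=[N-:3])cc1>>c1ccc([C:9]2=[CH:6][CH2:1][N:3]=[N:5]2)cc1`. As drawn, from left to right, this step is a 1,5-electrocyclisation of a vinyldiazo compound to a 3H-pyrazole. The atoms C1, C6, C9, N5 and N3 make up an open chain of five, and the new bond joins its two ends: C1-N3 forms between the methylene end and the terminal nitrogen. C1-C6 and C9-N5 drop to single bonds, and C6-C9 rises to a double bond. The product `[CH:6]1=[C:9](c2ccccc2)[N:5]=[N:3][CH2:1]1` is a neutral five-membered ring in which N3 and N5 stand between C1 and C9, C1 is a ring methylene, and the phenyl ring sits on a ring carbon. On geometries from B3LYP-D3(BJ)/def2-SVP throughout: electronic energies in the gas phase, with barriers from the reactant at its lowest located minimum. Between B3LYP-D3(BJ)/def2-SVP and B3LYP-D3(BJ)/def2-TZVP this step's barrier moves by +0.2 kcal/mol: from 23.7 kcal/mol to 23.9 kcal/mol. Over 99 steps of the class, computed alike, that change has a median of +0.1 kcal/mol; its middle eight tenths run from -0.5 kcal/mol to +0.4 kcal/mol: this step lies inside that span. The class's median move, +0.1 kcal/mol, is slight, and the allowance is what counts; take what B3LYP-D3(BJ)/def2-SVP gives for the barrier of a next step computed alike, add the class's median, and the result estimates the B3LYP-D3(BJ)/def2-TZVP barrier within an allowance of 0.6 kcal/mol: in eight of ten cases or more a counted step stayed within the allowance. Left as they are, this step's two barriers are 0.2 kcal/mol apart; the median puts the sum at 23.8 kcal/mol, a distance of 0.1 kcal/mol: within the allowance. This step is itself among the 99 steps counted.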